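`FC(F)[C:3]#[N+:6][S-:8].CC(C)(C)[C:5]#[CH:4]`

Question: which bonds does this step make and which does it break, and what is attached to each reacting atom?

The bonds C3-C5 and S8-C4 have to be made, and none has to be broken outright, in `FC(F)[C:3]#[N+:6][S-:8].CC(C)(C)[C:5]#[CH:4]>>CC(C)(C)[c:5]1[c:3](C(F)F)[n:6][s:8][cH:4]1`. The step drawn here, read from left to right, is a 1,3-dipolar cycloaddition of a nitrile sulfide to an alkyne.

On the left stands the nitrile sulfide `FC(F)[C:3]#[N+:6][S-:8]`, a chain of carbon, nitrogen and sulfur with a positive formal charge on N6 and a negative one on S8. C3 is triple-bonded to N6 and carries a difluoromethyl group. Its partner is the terminal alkyne `[CH:4]#[C:5]C(C)(C)C`, in which C5 carries a tert-butyl group and C4 carries a hydrogen atom. On the right stands `CC(C)(C)[c:5]1[cH:4][s:8][n:6][c:3]1C(F)F`, an isothiazole, a neutral ring of five atoms in which sulfur and nitrogen are neighbours. Its members run S8, N6, C3, C5, C4. The new bond C3-C5 joins the carbon with the difluoromethyl group to the carbon with the tert-butyl group, and the two substituents stand on adjacent ring atoms. The new bond S8-C4 puts the sulfur next to the ring carbon with the hydrogen atom. C3-N6, triple on the left, is a ring bond on the right; C5-C4, triple on the left, is a ring bond on the right as well.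

A reaction energy is the difference between the separate, relaxed molecules of the two sides; one set of geometries, optimised at B3LYP-D3(BJ)/def2-SVP, serves both levels; the energies are electronic, in the gas phase. At B3LYP-D3(BJ)/def2-SVP this step's reaction energy is -87.7 kcal/mol; at B3LYP-D3(BJ)/def2-TZVP it is -82.8 kcal/mol, a shift of +4.9 kcal/mol. In this class, with 396 steps counted, the shift has a median of +3.0 kcal/mol, eight of ten from +1.8 kcal/mol to +4.3 kcal/mol; this step is among those counted and lies over that span. On a further step of the class, the class's rule gives that step's reaction energy at B3LYP-D3(BJ)/def2-TZVP as the one at B3LYP-D3(BJ)/def2-SVP plus 3.0 kcal/mol, with a margin of 1.3 kcal/mol (how far that span reaches from its median); what the margin covers is the shift's spread among the counted steps, not the error of either level. This step by the rule: -87.7 kcal/mol plus 3.0 kcal/mol comes to -84.7 kcal/mol, against -82.8 kcal/mol at B3LYP-D3(BJ)/def2-TZVP, 1.9 kcal/mol away, outside the margin. With the geometries unchanged, a better level, ωB97M-V/def2-TZVP, gives this step a reaction energy of -92.8 kcal/mol.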